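Which bonds have to be made and broken in `C[S@@:6](=[O:3])[C:9]1([CH2:7]C#N)CCCCCC1>>C[S:6][OH:3].N#C[CH:7]=[C:9]1CCCCCC1`? H7-O3 forms, and H7-C7 and C9-S6 break. C7-C9 rises to a double bond, and S6-O3 drops to a single bond. Read the drawing with care: S6 carries a methyl group and O3, and it is joined to C9, a member of a seven-membered carbon ring. C9 also carries C7, and C7 bears the cyano group. So H7 leaves a carbon atom next to the ring and ends on O3, and the ring keeps all its atoms. The step drawn here, read from left to right, is a sulfoxide syn elimination.

What has to be known before any barrier for this step can be quoted? A saddle point, the minima on both sides, and the level at which they were found. Here they were optimised at B3LYP-D3(BJ)/def2-SVP, and every other level is a single point on those geometries. How high is the saddle point at that level? How far does the number differ at the other two levels? Do the reaction energies differ as well?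

What follows is electronic energy at B3LYP-D3(BJ)/def2-SVP in the gas phase, with each barrier counted from the reactant at its lowest located minimum, wherever nothing else is named. For the geometry's own level, the step has a barrier of 17.2 kcal/mol at B3LYP-D3(BJ)/def2-SVP in the gas phase, in electronic energy, above the reactant at its lowest located minimum. The next single point brings a barrier of 18.1 kcal/mol at PBE0-D3(BJ)/def2-SVP//B3LYP-D3(BJ)/def2-SVP in the gas phase, in electronic energy, above the reactant at its lowest located minimum. The third reading is a barrier of 27.1 kcal/mol at ωB97M-V/def2-TZVP//B3LYP-D3(BJ)/def2-SVP in the gas phase, in electronic energy, above the reactant at its lowest located minimum.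

What separates the two sides of the step? The geometry's own level gives a 7.2 kcal/mol reaction energy at B3LYP-D3(BJ)/def2-SVP in the gas phase, in electronic energy, between the separate, relaxed molecules of the two sides. The next single point brings an 11.9 kcal/mol reaction energy at PBE0-D3(BJ)/def2-SVP//B3LYP-D3(BJ)/def2-SVP in the gas phase, in electronic energy, between the separate, relaxed molecules of the two sides. The third reading is a 13.5 kcal/mol reaction energy at ωB97M-V/def2-TZVP//B3LYP-D3(BJ)/def2-SVP in the gas phase, in electronic energy, between the separate, relaxed molecules of the two sides.

A sceptic still wants each difference in the barrier stated against the level of the geometry, one level at a time. In electronic energy in the gas phase, the change from B3LYP-D3(BJ)/def2-SVP to PBE0-D3(BJ)/def2-SVP//B3LYP-D3(BJ)/def2-SVP moves the barrier, counted from the reactant at its lowest located minimum, by 0.9 kcal/mol: the two values count as about the same. And for the remaining level? In electronic energy in the gas phase, the change from B3LYP-D3(BJ)/def2-SVP to ωB97M-V/def2-TZVP//B3LYP-D3(BJ)/def2-SVP raises the barrier, counted from the reactant at its lowest located minimum, by 9.9 kcal/mol.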